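`Cl[C:1]([CH:3]=[CH2:5])=[CH2:8].CC(=O)OC[CH:9]=[O:2]`

Note to self, structures first. Chlorine sits on C1, the inner diene carbon next to the methylene end C8, and C3 links C1 to the other methylene end C5. The acetoxymethyl group sits on C9, the aldehyde carbon, and O2 is its carbonyl oxygen. The whole step as drawn: `Cl[C:1]([CH:3]=[CH2:5])=[CH2:8].CC(=O)OC[CH:9]=[O:2]>>CC(=O)OC[C@H:9]1[CH2:5][CH:3]=[C:1](Cl)[CH2:8][O:2]1`. As drawn, from left to right, this step is a hetero-Diels-Alder reaction of a diene with a heterodienophile.

Two bonds form, C5-C9 and C8-O2, so a six-membered ring closes with O2 in it. C3-C1 rises to a double bond. C5-C3 drops to a single bond. C1-C8 drops to a single bond. C9-O2 drops to a single bond.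

What to expect before any number? The forecaster reasoned that the strong, polarized pi bond of an aldehyde carbonyl would make it a reluctant dienophile in an uncatalysed thermal reaction. The forecaster thought chlorine would not lower the barrier much. The acetoxymethyl group was expected to help slightly by making C9 more electrophilic. The forecaster reasoned that the strong carbonyl pi bond would leave the reaction less exothermic than an all-carbon analog and expected a moderately downhill step.

Now the numbers. The setting, unless another is named: electronic energy, ωB97M-V/def2-TZVP//B3LYP-D3(BJ)/def2-SVP, the gas phase, with a barrier measured from the separated molecules. The calculation puts the exo saddle point, with its ring of six reacting atoms, at a 26.5 kcal/mol barrier in electronic energy above the separated molecules at ωB97M-V/def2-TZVP//B3LYP-D3(BJ)/def2-SVP in the gas phase. The blind forecast of 27.0 kcal/mol for the barrier in electronic energy above the separated molecules at ωB97M-V/def2-TZVP//B3LYP-D3(BJ)/def2-SVP in the gas phase lies 0.5 kcal/mol over the calculated value and counts as a hit.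

Same saddle point, other kinds of energy. Zero-point energy comes next, with a 29.0 kcal/mol barrier in electronic energy with zero-point energy above the separated molecules at ωB97M-V/def2-TZVP//B3LYP-D3(BJ)/def2-SVP in the gas phase. Enthalpy then gives a 28.0 kcal/mol barrier in enthalpy above the separated molecules at ωB97M-V/def2-TZVP//B3LYP-D3(BJ)/def2-SVP in the gas phase.

The free energy of activation is the gap in free energy between the transition state and the starting state, the quantity that enters a rate expression. The plain harmonic treatment gives a 43.1 kcal/mol barrier in free energy (harmonic, 1 atm) above the separated molecules at ωB97M-V/def2-TZVP//B3LYP-D3(BJ)/def2-SVP in the gas phase. Treating the low modes after Grimme yields a 43.4 kcal/mol barrier in free energy (low modes after Grimme, 1 atm) above the separated molecules at ωB97M-V/def2-TZVP//B3LYP-D3(BJ)/def2-SVP in the gas phase. Changing the standard state brings a 41.2 kcal/mol barrier in free energy (harmonic, 1 M) above the separated molecules at ωB97M-V/def2-TZVP//B3LYP-D3(BJ)/def2-SVP in the gas phase. With both changes in place the figure is a 41.5 kcal/mol barrier in free energy (low modes after Grimme, 1 M) above the separated molecules at ωB97M-V/def2-TZVP//B3LYP-D3(BJ)/def2-SVP in the gas phase.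

All of that counted from the separated molecules. The two partners also form a complex at the reactant end of the path, and from that minimum the calculation has a 28.3 kcal/mol barrier in electronic energy above the complex of the two partners at ωB97M-V/def2-TZVP//B3LYP-D3(BJ)/def2-SVP in the gas phase. The free-energy count from that complex comes out as a 34.9 kcal/mol barrier in free energy (harmonic, 1 atm) above the complex of the two partners at ωB97M-V/def2-TZVP//B3LYP-D3(BJ)/def2-SVP in the gas phase. Counted from the complex of the two partners the barrier in electronic energy at B3LYP-D3(BJ)/def2-SVP in the gas phase is 4.0 kcal/mol higher than counted from the separated molecules. One caution: in a basis of this size each partner borrows the other's basis functions once the two are close, which lowers the complex and the transition state by a few kcal/mol against the separated molecules (basis-set superposition).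

Last question: where does the step lead? It ends at the ring `CC(=O)OC[C@H]1CC=C(Cl)CO1`. The step shows a reaction energy of -26.7 kcal/mol in electronic energy between the minima at the two ends of the path at ωB97M-V/def2-TZVP//B3LYP-D3(BJ)/def2-SVP in the gas phase. The path also shows a reaction energy of -25.5 kcal/mol in electronic energy between the minima at the two ends of the path at B3LYP-D3(BJ)/def2-SVP in the gas phase. The molecules show a reaction energy of -28.6 kcal/mol in electronic energy between the separate, relaxed molecules of the two sides at ωB97M-V/def2-TZVP//B3LYP-D3(BJ)/def2-SVP in the gas phase. The blind forecast of -17.0 kcal/mol for the reaction energy in electronic energy between the separate, relaxed molecules of the two sides at ωB97M-V/def2-TZVP//B3LYP-D3(BJ)/def2-SVP in the gas phase lies 11.6 kcal/mol over the calculated value.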